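The forecaster thought at once of the four-carbon tether joining the two unsaturated ends in `Cl[C:3](CCCC/[CH:2]=[CH:1]/[CH:4]=[CH2:8])=[CH2:7]>>Cl[C@@:3]12CCCC[C@H:2]1[CH:1]=[CH:4][CH2:8][CH2:7]2`. As drawn, from left to right, this step is an intramolecular Diels-Alder reaction.

Read off the drawing, the diene runs through C2, C1, C4 and C8, and the alkene at the other end of the chain consists of C3 and C7. C3 bears the chlorine and the tether, C7 is a bare methylene end, and C8 is the methylene end of the diene. Two bonds form, C2-C3 and C8-C7. On the way to the drawn product C4-C1 rises to a double bond, while C8-C4, C1-C2 and C7-C3 each drop to a single bond. The product has two fused six-membered rings: one holds the tether with C2 and C3, and the other holds C2, C1, C4, C8, C7 and C3. The saddle point at issue is the trans one.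

The forecaster reasoned that the two forming bonds should differ. It judged C3 to be the harder end to approach, since it should become a quaternary carbon carrying both the chlorine and the tether. The forecaster assumed that the chlorine would offer no strong electronic pull, and it concluded that C2-C3 should stay long at the transition state. The forecaster pictured C7 and C8 as two bare methylene ends in a considerably tighter contact. The tether was thought to be flexible enough to leave the internal bond unforced. For the barrier, the forecaster judged the alkene essentially unactivated and the diene a plain terminal one. It reasoned that joining both partners in one molecule should spare much of the translational entropy cost. It argued that freezing the tether into the folded trans arrangement should still cost some free energy, and it added a slight penalty for that fold. The forecaster concluded that one long bond, one moderately formed bond and a partly flattened diene should place the transition state centrally between reactant and product.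

Now to the saddle point itself. The optimised structure has a C8-C7 distance of 2.21 Å at the transition state. The forecast of 2.12 Å for C8-C7 came out 0.09 Å too short, which counts as a hit. At the chlorinated end the computed geometry has a C2-C3 distance of 2.38 Å. The forecast of 2.40 Å for C2-C3 came out 0.02 Å too long, which counts as a hit. At the product end the two bonds stand at a C8-C7 distance of 1.53 Å at the product end of the path and a C2-C3 distance of 1.54 Å.

Bond orders are Wiberg bond orders in the IAO basis and charges are IAO charges, at B3LYP-D3(BJ)/def2-SVP. The forming bonds carry a bond order of 0.38 for C8-C7 at the transition state and a bond order of 0.28 for C2-C3. Along the diene the saddle point shows a bond order of 1.36 for C4-C1, a bond order of 1.51 for C8-C4 and a bond order of 1.52 for C1-C2. The alkene bond has a bond order of 1.52 for C7-C3. Measured against the whole change, C8-C7 stands at 37% of its change in bond order, and C2-C3 stands at 29% of its change in bond order. The two forming bonds have made 33% of their change in bond order on average, with a synchronicity of 0.87 at the transition state. The path runs in one stage. Concerning the position of the saddle point along that path, the blind forecast that the transition state would be central does not hold: this is an early transition state.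

The energy of the step comes next. The setting, unless another is named: free energy (harmonic, 1 atm), ωB97M-V/def2-TZVP//B3LYP-D3(BJ)/def2-SVP, the gas phase, with a barrier measured from the minimum at the reactant end of the path. Between the two ends the calculation places a reaction energy of -41.3 kcal/mol at ωB97M-V/def2-TZVP//B3LYP-D3(BJ)/def2-SVP in the gas phase, in free energy (harmonic, 1 atm), between the minima at the two ends of the path. How far does a surrounding continuum move the climb? Going from the gas phase to the SMD (solvation model based on density) continuum model of acetonitrile at B3LYP-D3(BJ)/def2-SVP, in electronic energy, moves the barrier, counted from the reactant at its lowest located minimum, by 0.1 kcal/mol: the two values count as about the same. Going from the gas phase to the SMD (solvation model based on density) continuum model of toluene at B3LYP-D3(BJ)/def2-SVP, in electronic energy, moves the barrier, counted from the reactant at its lowest located minimum, by 0.1 kcal/mol: the two values count as about the same. How high is the climb itself? One set of structures, the saddle point and the minima on both sides as optimised at B3LYP-D3(BJ)/def2-SVP, gives a barrier in free energy (harmonic, 1 atm) above the minimum at the reactant end of the path in the gas phase of 21.0 kcal/mol at B3LYP-D3(BJ)/def2-SVP, 24.8 kcal/mol at B3LYP/6-31G(d), 18.9 kcal/mol at PBE0-D3(BJ)/def2-SVP, 26.9 kcal/mol at ωB97X-D/6-311+G(d,p) and 26.3 kcal/mol at ωB97M-V/def2-TZVP. The blind forecast of 29.0 kcal/mol for the barrier in free energy (harmonic, 1 atm) above the minimum at the reactant end of the path at ωB97M-V/def2-TZVP//B3LYP-D3(BJ)/def2-SVP in the gas phase came out 2.7 kcal/mol too high.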